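`CO[C:6](=O)[C@:4]1(C)[CH:9]=[CH:7][C:1](c2cccnc2)=[CH:8]1`

Right, look at the reactant with me and start with what is drawn. It is built on a five-membered carbon ring. Going round that ring, you meet C4, C9, C7, C1 and C8. C4 carries two groups: a methyl group and the ester group, attached through its carbonyl carbon C6. Notice that C8 stands right beside C4 in the ring. C8 carries one hydrogen and is double-bonded to C1. C1 bears a pyridine ring. The other double bond of the ring joins C7 and C9, and C9 is bonded to C4.

Here is the reaction as drawn, so that you can follow every label: `CO[C:6](=O)[C@:4]1(C)[CH:9]=[CH:7][C:1](c2cccnc2)=[CH:8]1>>CO[C:6](=O)[C@@H:8]1[C:4](C)=[CH:9][CH:7]=[C:1]1c1cccnc1`. Now compare the two sides. On the right the ester group stands on C8, beside a hydrogen, and C4 carries the methyl group alone. You can read the main change straight off the drawing: C6-C8 forms and C6-C4 breaks. So the carbonyl carbon C6 travels from C4 to the neighbouring ring atom C8. The double bonds of the ring move as well. C4-C9 rises to a double bond and C1-C7 rises to a double bond, while C8-C1 drops to a single bond and C7-C9 drops to a single bond. What class of step does that make?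

The step drawn here, read from left to right, is a [1,5]-sigmatropic shift of an acyl group around a cyclopentadiene ring.

Two conventions come first, and you will need both. Bond orders are Wiberg bond orders in the IAO basis and charges are IAO charges. The level is B3LYP-D3(BJ)/def2-SVP in the gas phase and the energies are given in electronic energy, unless something else is named; a barrier is counted from the minimum at the reactant end of the path.

Now you walk along the path from the reactant end. Keep your eye on C6 and the two ring atoms C4 and C8: 23% into the stretch of the path in which the bonds change, the electronic energy at B3LYP-D3(BJ)/def2-SVP in the gas phase stands at 11.6 kcal/mol above the minimum at the reactant end of the path; C6-C8 is 2.19 Å long (bond order 0.08), C6-C4 is 1.59 Å long (0.84). Where does the transition state lie? The transition state lies at 57% of the stretch of the path in which the bonds change. How high does it stand? The calculation gives a barrier in electronic energy above the minimum at the reactant end of the path at B3LYP-D3(BJ)/def2-SVP in the gas phase that comes to 26.6 kcal/mol. Right beside it stands a barrier in electronic energy above the minimum at the reactant end of the path at ωB97M-V/def2-TZVP//B3LYP-D3(BJ)/def2-SVP in the gas phase that comes to 29.6 kcal/mol. How far have the bond changes come there? Judged by how far the bond changes have come at the transition state, 49% on average (under 40% early, over 60% late), the transition state is central; the per cent of the stretch says where it lies on the way, which is another measure. The path runs in one stage.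

Return now to C6 and its two ring neighbours, C8 and C4: 98% into the stretch of the path in which the bonds change, the electronic energy at B3LYP-D3(BJ)/def2-SVP in the gas phase stands at 5.0 kcal/mol above the minimum at the reactant end of the path; C6-C8 is 1.56 Å long (bond order 0.88), C6-C4 is 2.25 Å long (0.06). The point at 98% of that stretch is not the path's end: its energy stands 10.9 kcal/mol above the minimum at the product end of the path. For the whole step you have a reaction energy of -5.9 kcal/mol in electronic energy between the minima at the two ends of the path at B3LYP-D3(BJ)/def2-SVP in the gas phase.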